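I begin with the reactant, `COC(=O)[CH:4](C(=O)OC)[CH2:6][S@@:7](C)=[O:3]`. C4 is the centre of the left side. It carries two ester groups, each bonded through its carbonyl carbon and each ending in a methoxy group. It also carries one hydrogen, H4, and the methylene carbon C6. C6 is bonded to S7. S7 carries a methyl group and the oxygen O3, drawn with a double bond, and the drawing fixes the configuration at S7. I trace the chain of atoms: H4, C4, C6, S7, O3. So the hydrogen and the oxygen stand at the two ends of one connected path.

Now I take the whole step: `COC(=O)[CH:4](C(=O)OC)[CH2:6][S@@:7](C)=[O:3]>>COC(=O)[C:4](C(=O)OC)=[CH2:6].C[S:7][OH:3]`. I compare the two sides bond by bond. H4-O3 forms. H4-C4 breaks. C6-S7 breaks. C4-C6 rises to a double bond, and S7-O3 drops to a single bond. One molecule goes in and two come out. The step drawn here, read from left to right, is a sulfoxide syn elimination.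

That settles what changes. The open questions concern energy. How high is the saddle point between these two sides? What happens to that number when I keep the geometries and change the level? Where does the step land?

I need an energy now, so I fix the terms. Unless something else is named, an energy here is an electronic energy at ωB97M-V/def2-TZVP on geometries from B3LYP-D3(BJ)/def2-SVP in the gas phase and a barrier is counted from the reactant at its lowest located minimum. The calculation gives a barrier of 17.8 kcal/mol at ωB97M-V/def2-TZVP//B3LYP-D3(BJ)/def2-SVP in the gas phase, in electronic energy, above the reactant at its lowest located minimum. I write that down as my reference value.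

Next I hold every geometry in place and change only the level used for the energy. On the geometries optimised at B3LYP-D3(BJ)/def2-SVP, the saddle point's and those of the minima on both sides, the barrier in electronic energy above the reactant at its lowest located minimum in the gas phase comes to 11.8 kcal/mol at B3LYP-D3(BJ)/def2-SVP, 15.2 kcal/mol at B3LYP-D3(BJ)/def2-TZVP, 13.6 kcal/mol at ωB97X-D/6-311+G(d,p), 16.4 kcal/mol at ωB97X-D/def2-TZVP and 17.8 kcal/mol at ωB97M-V/def2-TZVP. That makes five numbers for one saddle point. Now I measure against the level that produced the geometries, taking one comparison at a time. Going from B3LYP-D3(BJ)/def2-SVP to B3LYP-D3(BJ)/def2-TZVP//B3LYP-D3(BJ)/def2-SVP, in electronic energy in the gas phase, raises the barrier, counted from the reactant at its lowest located minimum, by 3.4 kcal/mol. I move to the next one. Going from B3LYP-D3(BJ)/def2-SVP to ωB97X-D/6-311+G(d,p)//B3LYP-D3(BJ)/def2-SVP, in electronic energy in the gas phase, raises the barrier, counted from the reactant at its lowest located minimum, by 1.8 kcal/mol. I take the remaining one. Going from B3LYP-D3(BJ)/def2-SVP to ωB97X-D/def2-TZVP//B3LYP-D3(BJ)/def2-SVP, in electronic energy in the gas phase, raises the barrier, counted from the reactant at its lowest located minimum, by 4.6 kcal/mol.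

I turn to the right side. One product keeps both ester groups on C4, with C6 now a terminal methylene end. The other keeps the methyl group on S7, and S7 now holds O3, which holds the former H4. I close with the energy between the two ends. The step has a reaction energy of 2.1 kcal/mol at B3LYP-D3(BJ)/def2-SVP in the gas phase, in electronic energy, between the minima at the two ends of the path. The path shows a reaction energy of 13.2 kcal/mol at ωB97M-V/def2-TZVP//B3LYP-D3(BJ)/def2-SVP in the gas phase, in electronic energy, between the minima at the two ends of the path.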